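`COC[N:2]=[N+:7]=[N-:3].C/[CH:5]=[CH:9]\CO`

A methoxymethyl group sits on N2 of the azide, N7 stands in the middle, and N3 at the far end bears no substituent. The alkene carries a methyl group on C5 and a hydroxymethyl group on C9. The step is drawn as `COC[N:2]=[N+:7]=[N-:3].C/[CH:5]=[CH:9]\CO>>COC[N:2]1[N:7]=[N:3][C@H:5](C)[C@@H:9]1CO`. The step drawn here, read from left to right, is a 1,3-dipolar cycloaddition of an azide to an alkene. The new bonds are N2-C9 and N3-C5. The product `COCN1N=N[C@H](C)[C@@H]1CO` holds a ring of five atoms.

From these structures the forecaster reasoned that the methoxymethyl group would do little to narrow the orbital gap with the alkene. The forecaster judged that neither substituent on the alkene would conjugate with the double bond. It concluded that dipole and alkene would be poorly matched in either direction. It expected the two alkene substituents to add some cost at both forming bonds. The hydroxyl group might offer a weak contact to the distal nitrogen and pull the barrier down a little. For the whole step, the forecaster reasoned that trading pi bonds for two carbon-nitrogen single bonds would release energy. It expected the azide's lost stabilisation to temper that release.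

Unless the sentence names something else, read every energy as electronic energy at ωB97M-V/def2-TZVP on geometries from B3LYP-D3(BJ)/def2-SVP in the gas phase and every barrier as measured from the separated molecules. The calculation places the saddle point at an 18.4 kcal/mol barrier at ωB97M-V/def2-TZVP//B3LYP-D3(BJ)/def2-SVP in the gas phase, in electronic energy, above the separated molecules. The blind forecast of 24.0 kcal/mol for the barrier in electronic energy above the separated molecules at ωB97M-V/def2-TZVP//B3LYP-D3(BJ)/def2-SVP in the gas phase was 5.6 kcal/mol too high.

The same saddle point can be quoted in other kinds of energy. The first correction brings a 19.4 kcal/mol barrier at ωB97M-V/def2-TZVP//B3LYP-D3(BJ)/def2-SVP in the gas phase, in electronic energy with zero-point energy, above the separated molecules. Enthalpy gives an 18.8 kcal/mol barrier at ωB97M-V/def2-TZVP//B3LYP-D3(BJ)/def2-SVP in the gas phase, in enthalpy, above the separated molecules. The free energy appears as a 32.9 kcal/mol barrier at ωB97M-V/def2-TZVP//B3LYP-D3(BJ)/def2-SVP in the gas phase, in free energy (harmonic, 1 atm), above the separated molecules. Grimme's treatment of the low modes yields a 33.1 kcal/mol barrier at ωB97M-V/def2-TZVP//B3LYP-D3(BJ)/def2-SVP in the gas phase, in free energy (low modes after Grimme, 1 atm), above the separated molecules.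

The standard state of a free energy says at what reference each species is counted, and for a dissolved species that reference is a fixed molar concentration in place of a fixed gas pressure. On the molar standard state the harmonic count stands at a 31.0 kcal/mol barrier at ωB97M-V/def2-TZVP//B3LYP-D3(BJ)/def2-SVP in the gas phase, in free energy (harmonic, 1 M), above the separated molecules. The Grimme count on that state comes to a 31.2 kcal/mol barrier at ωB97M-V/def2-TZVP//B3LYP-D3(BJ)/def2-SVP in the gas phase, in free energy (low modes after Grimme, 1 M), above the separated molecules.

The count can also begin at the complex that the two partners form. From that zero the calculation has a 26.5 kcal/mol barrier at ωB97M-V/def2-TZVP//B3LYP-D3(BJ)/def2-SVP in the gas phase, in electronic energy, above the complex of the two partners. The molar free energy from the complex stands at a 29.1 kcal/mol barrier at ωB97M-V/def2-TZVP//B3LYP-D3(BJ)/def2-SVP in the gas phase, in free energy (harmonic, 1 M), above the complex of the two partners. The geometry calculations carry their own comparison of the two zeros. Counted from the complex of the two partners the barrier in electronic energy at B3LYP-D3(BJ)/def2-SVP in the gas phase is 10.5 kcal/mol higher than counted from the separated molecules. Keep basis-set superposition in mind: with a double-zeta basis, partners that sit close use each other's basis functions, so the complex and the saddle point both come out a few kcal/mol too low relative to the separated molecules.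

The path ends at the product. The step has a reaction energy of -23.9 kcal/mol at ωB97M-V/def2-TZVP//B3LYP-D3(BJ)/def2-SVP in the gas phase, in electronic energy, between the minima at the two ends of the path. It also has a reaction energy of -37.9 kcal/mol at ωB97M-V/def2-TZVP//B3LYP-D3(BJ)/def2-SVP in the gas phase, in electronic energy, between the separate, relaxed molecules of the two sides. The blind forecast of -21.0 kcal/mol for the reaction energy in electronic energy between the separate, relaxed molecules of the two sides at ωB97M-V/def2-TZVP//B3LYP-D3(BJ)/def2-SVP in the gas phase was 16.9 kcal/mol too high.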